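Let's begin with what the two paths share, and that is a great deal. Both start from one molecule, `CC(C)(C)[C@@:1]1(C(F)(F)F)[CH2:4][C:7](=O)[O:5]1`. Walk round its ring with me: C1, C4, C7, O5 and back to C1, four atoms in all. C1 carries the tert-butyl group and the trifluoromethyl group, C4 is a methylene carbon, C7 is a carbonyl carbon with an oxygen outside the ring, and O5 links C7 back to C1. The ring has four bonds, C4-C1, C4-C7, O5-C7 and C1-O5, and all four change on both paths. Each path breaks two ring bonds that lie across the ring from each other, and each leaves two small molecules. C1 keeps both of its groups either way.

So where is the fork? It lies in the choice of the pair. Write the loss of a ketene path as `CC(C)(C)[C@@:1]1(C(F)(F)F)[CH2:4][C:7](=O)[O:5]1>>CC(C)(C)[C:1](C(F)(F)F)=[O:5].O=[C:7]=[CH2:4]`. Here C4-C1 breaks and O5-C7 breaks, while C1-O5 rises to a double bond and C4-C7 rises to a double bond. You are left with the ketone `CC(C)(C)C(=O)C(F)(F)F` and the ketene `C=C=O`. Now write the loss of carbon dioxide path as `CC(C)(C)[C@@:1]1(C(F)(F)F)[CH2:4][C:7](=O)[O:5]1>>CC(C)(C)[C:1](C(F)(F)F)=[CH2:4].O=[C:7]=[O:5]`. Here C4-C7 breaks and C1-O5 breaks, while C4-C1 rises to a double bond and O5-C7 rises to a double bond. This time you are left with the alkene `C=C(C(C)(C)C)C(F)(F)F` and carbon dioxide, `O=C=O`. Notice the symmetry of the fork: the two bonds that one path breaks are the two that the other path keeps.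

That leaves us with open questions. How high is each barrier? Where do the two transition states differ? We will take them in turn, and we will begin with the geometry.

One convention is needed for what comes next: the charges are IAO charges and the bond orders are of Wiberg's kind, in the IAO basis, at B3LYP-D3(BJ)/def2-SVP. What do the breaking bonds look like at the top of each path? The optimised structure has C4-C1 at 2.14 Å and O5-C7 at 1.95 Å at the transition state of the loss of a ketene path. Turn now to the other path, where the optimised structure has C4-C7 at 1.80 Å and C1-O5 at 2.15 Å at the transition state of the loss of carbon dioxide path. On this path, which of the two breaking bonds has come further? In the calculation, C1-O5 is further along than C4-C7 at the transition state of the loss of carbon dioxide path. And where do the two saddle points stand along their paths? The transition state is late in both paths.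

Now for the energies. Barriers are counted from the reactant at its lowest located minimum; unless something else is named they are given in electronic energy, in the gas phase, at ωB97M-V/def2-TZVP//B3LYP-D3(BJ)/def2-SVP. Put the two saddle points side by side, and going from the loss of a ketene path to the loss of carbon dioxide path lowers the barrier in electronic energy above the reactant at its lowest located minimum at ωB97M-V/def2-TZVP//B3LYP-D3(BJ)/def2-SVP in the gas phase by 14.0 kcal/mol, from 58.5 kcal/mol to 44.5 kcal/mol. What is the verdict on the fork? The loss of carbon dioxide path is favoured over the loss of a ketene path, of the paths computed. A second pair of figures comes from the method behind the geometries: the barrier in electronic energy above the reactant at its lowest located minimum at B3LYP-D3(BJ)/def2-SVP in the gas phase on the loss of a ketene path, 54.7 kcal/mol, is higher than that on the loss of carbon dioxide path, 39.0 kcal/mol. And what about the products, set against the reactant? The reaction energy in electronic energy between the separate, relaxed molecules of the two sides at ωB97M-V/def2-TZVP//B3LYP-D3(BJ)/def2-SVP in the gas phase on the loss of a ketene path, 32.2 kcal/mol, is higher than that on the loss of carbon dioxide path, -8.2 kcal/mol.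

Where, then, do the two transition states differ? Go round the ring atom by atom. Begin with the methylene carbon: the charge on C4 at the transition state of the loss of a ketene path, -0.47 e, is more negative than that at the transition state of the loss of carbon dioxide path, -0.38 e. Move on to the ring oxygen, and you find that the charge on O5 at the transition state of the loss of carbon dioxide path, -0.51 e, is more negative than that at the transition state of the loss of a ketene path, -0.47 e. At the carbonyl carbon, the charge on C7 at the transition state of the loss of a ketene path, 0.50 e, is more negative than that at the transition state of the loss of carbon dioxide path, 0.59 e. That brings you to the carbon with the two groups, where the charge on C1 at the transition state of the loss of a ketene path, 0.31 e, is more positive than that at the transition state of the loss of carbon dioxide path, 0.19 e. Does the charge on C1 at the transition state go along with the barrier?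

In this pair the lower barrier in electronic energy above the reactant at its lowest located minimum at ωB97M-V/def2-TZVP//B3LYP-D3(BJ)/def2-SVP in the gas phase goes with the less positive charge on C1 at the transition state.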